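Two bonds have to be broken in `N#CC[C:3]1=[CH:7][C@@H:9](c2ccccc2)[N:2]=[N:5][CH2:6]1>>N#CC[C:3](/[CH:7]=[CH:9]/c1ccccc1)=[CH2:6].[N:2]#[N:5]`, C9-N2 and C6-N5, and no pair of atoms that starts apart has to be joined. The reactant `N#CCC1=C[C@@H](c2ccccc2)N=NC1` is a neutral six-membered ring of four carbons and two nitrogens. The products are the open-chain diene `C=C(/C=C/c1ccccc1)CC#N` and dinitrogen `N#N`. The step drawn here, read from left to right, is a retro-Diels-Alder loss of dinitrogen from a 3,6-dihydropyridazine to a diene.

Taken round the ring from the nitrogens, the reactant reads as follows. N2 and N5 are joined by a double bond. N2 is bonded to C9 and N5 to C6, and these are the two links to be cut. C9 is a stereocentre: it bears a phenyl group and one hydrogen, and its remaining ring neighbour is C7. C6 is a methylene carbon, and its remaining ring neighbour is C3. The double bond of the ring joins C7 and C3. C7 carries one hydrogen. C3 carries no hydrogen; its substituent is a methylene carbon joined to a cyano group. The phenyl group therefore stands directly on a carbon that loses nitrogen, and the cyano-bearing methylene stands on the neighbour of the other such carbon. The two breaking bonds are unlike as drawn: C9-N2 runs to a carbon with a phenyl group, C6-N5 to a methylene carbon.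

The products rewrite the bonding among the remaining atoms. N2-N5 rises to a triple bond, and the two nitrogens leave as one molecule. C9-C7 rises to a double bond. C3-C6 rises to a double bond. C7-C3 drops to a single bond. The diene thus runs C6, C3, C7, C9, with a methylene end at C6, the cyano-bearing methylene on C3, one hydrogen on C7, and the phenyl group and one hydrogen at C9. C9 is no longer a stereocentre, and the C9-C7 double bond is drawn trans, with C3 and the phenyl group on opposite sides. No carbon-carbon link is cut and no hydrogen moves, and one molecule gives two. What remains to ask is what share of their change in bond order C9-N2 and C6-N5 have made at the saddle point, and where that share stands among steps of the same class.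

A bond's progress is the share made of its change in Wiberg bond order from end to end of the path; the energies, electronic, in the gas phase, at B3LYP-D3(BJ)/def2-SVP, count from the minimum at the reactant end of the path. 6.4 kcal/mol up to the saddle point, -37.5 kcal/mol from end to end of the path. At the saddle point C9-N2 measures 1.93 Å (bond order 0.53) and C6-N5 measures 1.68 Å (bond order 0.71). On the mean the two breaking bonds have come 34% of their way at the saddle point; the 337 steps of its class computed alike show a median of 39%, eight of ten between 35% and 41%: this step lies at the lower edge of that span, within a point of its end. Halved at the median of their reaction energies, -31.5 kcal/mol, these steps show a median of 38% at the saddle points of the more downhill half and of 39% in the other half: within a point of each other: in this class the two halves do not part; this step is of the more downhill half. Its class beside two others computed alike, in the order of their median reaction energies; each gives that median and the median of how far the bonds have come at the saddle points: 40 steps of the kind an addition of a singlet carbene to an alkene (cyclopropanation): -47.4 kcal/mol, 34%; this step's own class, 337 steps: -31.5 kcal/mol, 39%; 110 steps of the kind a Chugaev elimination: +5.0 kcal/mol, 46%. Within 4 points of the median of this step's class: there lie eight of ten or more of its steps, and so much a next step of the class has to allow for.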